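`C1N[C@H]1[C@@H:1]1[O:3][CH2:2]1`

C2-H1 forms, and C1-H1 and C1-C2 break, in `C1N[C@H]1[C@@H:1]1[O:3][CH2:2]1>>C1N[C@H]1[C-:1]=[O+:3][CH3:2]`. What is called its class here: steps of two public data sets, computed anew, whose bonds form, break and change in order between the same elements and in the same pattern as this one's.

The reactant is one molecule holding two three-membered rings, joined by a carbon-carbon bond. One ring is an aziridine: two carbons and a nitrogen, with a hydrogen on the nitrogen. None of its atoms carries a label, and it is drawn intact on both sides of the arrow. The other ring is an epoxide, made of C1, C2 and O3. C1 is the epoxide carbon that carries the aziridine ring and H1. C2 is the methylene end of the epoxide, with two hydrogens of its own. O3 is bonded to both epoxide carbons and carries no hydrogen. No atom of the reactant has a formal charge.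

Nothing enters or leaves, so reactant and product are isomers. Two bonds break and one forms. C1-C2 breaks, and this opens the epoxide, while O3 keeps its bond to C2. C1-H1 breaks as well, and the former H1 is found on C2 in the new bond C2-H1. C1-O3 rises to a double bond. What is new in the product is a methyl group on O3, made from C2, and a C1 that bears no hydrogen, with the aziridine carbon as its one remaining carbon neighbour. The drawing puts a formal minus charge on C1 and a formal plus charge on O3.

On geometries from B3LYP-D3(BJ)/def2-SVP throughout: electronic energies in the gas phase, with barriers from the minimum at the reactant end of the path. From B3LYP/def2-SVP to B3LYP-D3(BJ)/def2-SVP this step's barrier goes from 76.1 kcal/mol to 75.8 kcal/mol: by -0.3 kcal/mol. Among the 223 steps of its class computed alike the median move is -0.3 kcal/mol; between -0.6 kcal/mol and +0.2 kcal/mol lie eight of ten: this step lies inside that span. A small median move, -0.3 kcal/mol: what counts on a next step of this class computed alike is the allowance, 0.5 kcal/mol around the barrier at B3LYP/def2-SVP with the median added: it held in eight of ten or more of these steps. On this step itself 76.1 kcal/mol with the median added gives 75.8 kcal/mol, 0.0 kcal/mol from the 75.8 kcal/mol at B3LYP-D3(BJ)/def2-SVP: within that allowance; with nothing added the two barriers lie 0.3 kcal/mol apart; this step is one of the 223 steps counted.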